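`C1CC1[C:7]#[N+:4][O-:6].CO[C:9]#[CH:1]`

I start at the one position that varies: the group on C9. Four groups go there: methoxy, methyl, cyclopropyl and methoxymethyl. I draw the methoxy case in full: `C1CC1[C:7]#[N+:4][O-:6].CO[C:9]#[CH:1]>>CO[c:9]1[c:7](C2CC2)[n:4][o:6][cH:1]1`. The partner on the left, `[O-:6][N+:4]#[C:7]C1CC1`, stays the same in all four. It carries a cyclopropyl ring on C7, and C7 is triply bonded to N4, which holds O6. The other partner is a terminal alkyne, and only this one changes: `C#COC`, `C#CC`, `C#CC1CC1` and `C#CCOC`.

What happens is the same everywhere. Two bonds form, C7-C9 and O6-C1. At the transition state the reacting atoms C7, N4, O6, C1 and C9 form a ring of five atoms. The product in the methoxy case is `CO[c:9]1[cH:1][o:6][n:4][c:7]1C1CC1`, with cyclopropyl on C7 and the varied group on C9.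

Now the difference. The group sits directly on C9, and C9 is a reacting atom, so I sort by the atom attached to it. In the methoxy member that atom is oxygen. In the other three it is carbon. The methyl and cyclopropyl groups hold only carbon and hydrogen. The methoxymethyl group also holds an oxygen, with a methylene between it and C9.

Two questions are open. How high is each barrier? And what changes along with it from member to member?

I need energies now. The level is ωB97M-V/def2-TZVP//B3LYP-D3(BJ)/def2-SVP in the gas phase, the energies are given in electronic energy and a barrier is counted from the separated molecules, unless something else is named. I set the methoxy member beside the methyl member. The barrier in electronic energy above the separated molecules at ωB97M-V/def2-TZVP//B3LYP-D3(BJ)/def2-SVP in the gas phase for the methoxy member, 15.0 kcal/mol, is lower than that for the methyl member, 16.3 kcal/mol. The other two members make the second pair. In the calculation, the barrier in electronic energy above the separated molecules at ωB97M-V/def2-TZVP//B3LYP-D3(BJ)/def2-SVP in the gas phase for the methoxymethyl member, 13.7 kcal/mol, is lower than that for the cyclopropyl member, 15.4 kcal/mol. The series covers a range of 2.6 kcal/mol between the lowest and the highest value of the barrier in electronic energy above the separated molecules at ωB97M-V/def2-TZVP//B3LYP-D3(BJ)/def2-SVP in the gas phase in the series.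

Now the reaction energies. In rising order of the reaction energy in electronic energy between the separate, relaxed molecules of the two sides at ωB97M-V/def2-TZVP//B3LYP-D3(BJ)/def2-SVP in the gas phase: the methoxy member, -87.6 kcal/mol; the methoxymethyl member, -85.3 kcal/mol; the cyclopropyl member, -82.8 kcal/mol, and the methyl member, -82.1 kcal/mol, about the same. Does the reaction energy go along with the barrier here? Among the four members, in three of the four pairs that differ in both, the lower barrier in electronic energy above the separated molecules at ωB97M-V/def2-TZVP//B3LYP-D3(BJ)/def2-SVP in the gas phase goes with the lower reaction energy between the separate, relaxed molecules of the two sides, in the other one with the higher. Next I go to the geometry at the transition state.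

I ask about O6-C1 now. In rising order of the length of O6-C1 at the transition state: the cyclopropyl member, 2.30 Å, and the methoxymethyl member, 2.30 Å, and the methyl member, 2.30 Å, about the same; the methoxy member, 2.39 Å. And C7-C9? The methoxy member shows a C7-C9 distance of 2.20 Å at the transition state of the methoxy member, and the methyl member shows a C7-C9 distance of 2.24 Å at the transition state of the methyl member. The cyclopropyl member has a C7-C9 distance of 2.23 Å at the transition state of the cyclopropyl member, and the methoxymethyl member has a C7-C9 distance of 2.25 Å at the transition state of the methoxymethyl member.

One more measure comes in now. By bond order is meant the Wiberg bond order in the IAO basis, at B3LYP-D3(BJ)/def2-SVP. How far have the two new bonds come at the saddle point? The transition state is early in all four members. I check two members with different groups. The two forming bonds have made 19% of their change in bond order on average at the transition state of the methoxy member. The two forming bonds have made 20% of their change in bond order on average at the transition state of the methyl member.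

How evenly do the two bonds change? For the methoxy case I find a synchronicity of 0.88 at the transition state of the methoxy member. For the methyl case I find a synchronicity of 0.91 at the transition state of the methyl member. I commit to one last reading of the pair of new bonds. At the transition state of the methyl member, C7-C9 and O6-C1 are about equally far along.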